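In `COc1ccc(C[CH2:3][C:6](=O)[CH:1]=[N+:4]=[N-:5])cc1>>COc1ccc(C[CH2:3][CH:1]=[C:6]=O)cc1.[N:4]#[N:5]` the bond to be made is C3-C1, and the bonds to be broken are C3-C6 and C1-N4. The step drawn here, read from left to right, is a Wolff rearrangement. The starting material is a diazo ketone with a para-methoxyphenyl group at one end of a two-carbon chain. The chain's other carbon is C3, a methylene carbon with two hydrogens, bonded to the chain's benzylic carbon on one side and to the carbonyl carbon C6 on the other. C6 bears no hydrogen: its three partners are the carbonyl oxygen, C3 and C1. C1 bears one hydrogen and the diazo group, which is drawn with a positive formal charge on N4 and a negative formal charge on N5. The right-hand side shows two neutral molecules, a ketene and a nitrogen molecule. C3 passes from C6 to C1, and N4 leaves C1 with N5 attached. C6-C1 rises to a double bond. N4-N5 is drawn double in the diazo group and triple in the nitrogen molecule, where neither atom has a formal charge. In the ketene, C1 has three partners: its hydrogen, C3 and C6. C6 has two partners, C1 and the oxygen, with a double bond to each. Barriers are heights above the reactant at its lowest located minimum; nothing was optimised in a solvent model: the gas-phase geometries are kept, and the energy in such a model is computed on them as they are; the barriers told here are electronic energies, all at B3LYP-D3(BJ)/def2-SVP. For this step a barrier of 42.9 kcal/mol in a conductor-like polarizable continuum model of acetonitrile stands beside one of 43.5 kcal/mol in the SMD (solvation model based on density) continuum model of acetonitrile, and the shift is +0.6 kcal/mol. In the class as counted, 110 steps, this change of model moves the barrier by +0.6 kcal/mol in the median; +0.3 kcal/mol to +0.8 kcal/mol covers eight of ten steps; this step belongs to those counted and lies within that span. If a further step of this class is in question, the barrier in the conductor-like model of acetonitrile plus 0.6 kcal/mol serves as the estimate of the one in the SMD model of acetonitrile; that estimate has a margin of 0.3 kcal/mol (so far does the span reach from its median); what the margin covers is the shift's spread among the counted steps, not a model's error. Put to this step, the rule gives 42.9 kcal/mol plus 0.6 kcal/mol, or 43.5 kcal/mol: to the tenth the barrier computed in the SMD model of acetonitrile; the barrier in the conductor-like model of acetonitrile, left as it is, lies 0.6 kcal/mol from the value computed in the SMD model of acetonitrile. On the same geometries the more reliable ωB97M-V/def2-TZVP puts this step's gas-phase barrier 9.9 kcal/mol lower than B3LYP-D3(BJ)/def2-SVP does.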